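Here is the step: `F/[CH:4]=[CH:8]/[CH:6]=[CH2:7].c1coc([CH:1]=[O:2])n1>>F[C@@H:4]1[CH:8]=[CH:6][CH2:7][C@@H:1](c2ncco2)[O:2]1`. The first thought on seeing it would be of a strongly polarized carbonyl group. The forecaster reasoned that the oxazole ring would pull electron density from C1. That should make C1 the electrophilic end.

I pin down the drawing before going further. The step drawn here, read from left to right, is a hetero-Diels-Alder reaction of a diene with a heterodienophile. Partner A is `[CH2:7]=[CH:6]/[CH:8]=[CH:4]/F`, which bears C4, C6, C7 and C8, and partner B is `[O:2]=[CH:1]c1ncco1`, which bears C1 and O2. Two bonds form: C7-C1 and C4-O2. Both join the ends of the four-carbon chain to the ends of the carbonyl group. C1-O2 drops to a single bond. C6-C8 rises to a double bond. C7-C6 drops to a single bond. C8-C4 drops to a single bond. I walk round the product ring: O2, C4, C8, C6, C7, C1. That makes six ring atoms. C4 keeps the fluorine, and C1 keeps the oxazole ring. The oxazole ring stays as drawn on both sides.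

Now the two ends of the chain. C7 is a plain methylene end. C4 bears the fluorine. The forecaster judged C7 to be the more nucleophilic end. It reasoned that the fluorine would pull density inductively from C4. That terminus would be a poorer donor toward the oxygen. The forecaster expected a lopsided transition state. C7-C1 should be short at that point, and C4-O2 should still be long.

Next the height of the climb. The forecaster judged that a carbonyl group would react only weakly with a simple diene. It thought the fluorine would do little to help. The oxazole ring should offset this only partly. Bringing two molecules together would add an entropic penalty. The forecaster inferred its free-energy barrier from these points.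

Last the position of the transition state. One bond would be far along, and the other would have barely begun. The product would lie only moderately below the reactants. The forecaster concluded that the transition state would be central.

I turn to the calculation. The level is ωB97M-V/def2-TZVP//B3LYP-D3(BJ)/def2-SVP in the gas phase, the energies are given in free energy (harmonic, 1 M) and a barrier is counted from the separated molecules, unless something else is named. I begin with what each partner pays to reach the saddle point. The 25.1 kcal/mol of electronic energy to distort partner A, the 11.2 kcal/mol of electronic energy to distort partner B and the electronic interaction energy of -20.4 kcal/mol between them add up to the barrier of 15.9 kcal/mol in electronic energy above the separated molecules at B3LYP-D3(BJ)/def2-SVP in the gas phase. I split that cost by partner. The electronic distortion energy of partner B at B3LYP-D3(BJ)/def2-SVP in the gas phase, 11.2 kcal/mol, is smaller than that of partner A, 25.1 kcal/mol.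

The number I am after is the free-energy barrier. The calculation lands on a barrier of 33.5 kcal/mol at ωB97M-V/def2-TZVP//B3LYP-D3(BJ)/def2-SVP in the gas phase, in free energy (harmonic, 1 M), above the separated molecules. The blind forecast of 30.0 kcal/mol for the barrier in free energy (harmonic, 1 M) above the separated molecules at ωB97M-V/def2-TZVP//B3LYP-D3(BJ)/def2-SVP in the gas phase came out 3.5 kcal/mol too low. I commit to that and look at the whole step. It carries a -20.6 kcal/mol reaction energy at ωB97M-V/def2-TZVP//B3LYP-D3(BJ)/def2-SVP in the gas phase, in free energy (harmonic, 1 M), between the separate, relaxed molecules of the two sides.

Now the path itself. The path runs in one stage. It is the exo path, and the reacting atoms form a ring of six atoms.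

I take the carbon-carbon bond. The finished ring has C7-C1 measuring 1.53 Å at the product end of the path. The saddle point shows C7-C1 measuring 2.14 Å at the transition state. The forecast of 2.02 Å for C7-C1 came out 0.12 Å too short, which counts as a hit.

Then the carbon-oxygen bond. The finished ring has C4-O2 measuring 1.38 Å at the product end of the path. The optimised saddle point has C4-O2 measuring 1.96 Å at the transition state. The forecast of 2.50 Å for C4-O2 came out 0.54 Å too long.

I need one convention for the electrons. By bond order is meant the Wiberg bond order in the IAO basis, by charge the IAO charge, at B3LYP-D3(BJ)/def2-SVP. On charge, partner A has given up 0.24 e of charge at the transition state, and partner B has taken up 0.24 e of charge at the transition state. In the old chain the saddle point carries a C6-C8 bond order of 1.43 at the transition state and a C7-C6 bond order of 1.44. The remaining two bonds show a C8-C4 bond order of 1.37 and a C1-O2 bond order of 1.43.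

How far have the forming bonds come? C7-C1 stands at 41% of its change in bond order, and C4-O2 stands at 35% of its change in bond order. The two bonds are more evenly advanced than the forecaster expected. On average the two forming bonds stand at 38% of their change in bond order. The blind forecast that the transition state would be central does not hold: the transition state is early.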